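`CC(C)(C)[N:4]=[N+:2]=[N-:5].C[C:6]#[C:3]Br>>CC(C)(C)[n:4]1[n:2][n:5][c:3](Br)[c:6]1C`

`Fc1cccc([N:4]=[N+:2]=[N-:5])c1.C[C:6]#[C:3]Br>>C[c:6]1[n:4](-c2cccc(F)c2)[n:2][n:5][c:3]1Br`

One class holds both reactions shown: taken from left to right as drawn, either one is a 1,3-dipolar cycloaddition of an azide to an alkyne.

Same in both: the alkyne partner on the left-hand side, with methyl on C6, bromine on C3 and a triple bond between those two carbons, and a row of three azide nitrogens, N4, N2 and N5. The left-hand side of the tert-butyl member pairs this alkyne with tert-butyl azide, that of the 3-fluorophenyl member with 3-fluorophenyl azide. Each right-hand side is one molecule, with a ring of five atoms running N4, N2, N5, C3, C6 and back to N4. For both members, the new bonds are N4-C6 and N5-C3, absent from the left-hand sides. The triple bond between C6 and C3 is gone, the two carbons now neighbours in the ring. The azide chain with its formal charges on N2 and N5 is gone too, its three nitrogens now ring atoms. The one changed group is the substituent on N4: tert-butyl in one member, 3-fluorophenyl in the other. It sits directly on N4 on both sides, and N4 is an atom whose bonds change. In the 3-fluorophenyl member the fluorine is on the phenyl ring, two ring bonds from the carbon bonded to N4.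

Two reaction energies within 1.0 kcal/mol of each other are too close to call; otherwise the more negative one is named as the lower; one definition serves both members: right-hand side less left-hand side, taken between the separate, relaxed molecules of the two sides; reactants and products keep their gas-phase structures, and the solvent model is applied to these in a single-point calculation; the level B3LYP-D3(BJ)/def2-SVP and electronic energy are common to the four reaction energies.

In the gas phase the reaction energy of the tert-butyl member is -73.6 kcal/mol and that of the 3-fluorophenyl member -72.0 kcal/mol; the tert-butyl member's reaction energy is the lower of the two, by 1.6 kcal/mol.

For the reaction energy in a conductor-like polarizable continuum model of toluene the calculation returns -74.8 kcal/mol for the tert-butyl member and -73.1 kcal/mol for the 3-fluorophenyl member; the two differ by 1.7 kcal/mol, with the tert-butyl member the lower.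

Run the 3-fluorophenyl member's reaction forwards and the tert-butyl member's backwards, on paper: the energy of that exchange is the 3-fluorophenyl member's reaction energy less the tert-butyl member's.

The tert-butyl member's reaction energy shifts by -1.2 kcal/mol between the gas phase and the conductor-like model of toluene; the 3-fluorophenyl member's shifts by -1.1 kcal/mol; the difference was +1.6 kcal/mol and becomes +1.7 kcal/mol: a change of 0.1 kcal/mol.

From 327 reactions of this class 420 pairs were formed and counted: one reaction energy shifts by 0.6 kcal/mol and a pair's difference by 0.2 kcal/mol (median sizes); in eight pairs out of ten the difference changes by 0.6 kcal/mol at most; ranking is possible in the gas phase for 264 pairs: in the conductor-like model of toluene the ranking comes out the same in 237, opposite in none, too close to call in 27; this pair was itself counted.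

If the pair is a new one of this class, take the difference as it stands in the gas phase and use that value in the conductor-like model of toluene: eight pairs out of ten stay within 0.6 kcal/mol; in 237 of the 264 ranked pairs the lower member stays the same; single reaction energies are shifted at least twice as much, 0.6 kcal/mol against 0.2 kcal/mol in the median; the counts compare one setting with the other and give no verdict on the continuum model.

This pair: a change of 0.1 kcal/mol in the difference, within the 0.6 kcal/mol that covers eight pairs in ten; the tert-butyl member stays the lower member, in the gas phase and in the conductor-like model of toluene.

How often such an estimate holds was counted on some computed cases of the class; for further cases it may hold less often.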